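`C[CH:5]=O.C/[C:3](N)=[C:1](\C)N`

Which bonds have to be made and broken here: C1-H5, C3-C5, C5-H5 and C1-C3? You read the answer off the drawn reaction, `C[CH:5]=O.C/[C:3](N)=[C:1](\C)N>>C[C:5](=O)[C:3](C)(N)[CH:1](C)N`. In this step, as in every member of its class, a carbon-carbon bond forms, a carbon-hydrogen bond forms, a carbon-hydrogen bond breaks and a carbon-carbon double bond becomes a single bond; the members are steps that start from two molecules, all from a public data set and recomputed here. Of a structure only the changing bonds, and which of them have an atom in common, decide on membership; 10 non-hydrogen atoms is the largest member's size. Start with the two molecules. What is the one on the left? It is a two-carbon aldehyde, whose C5 carries a methyl group, the carbonyl oxygen and H5. And its partner? It is an alkene with a double bond between C1 and C3, and each of these two carbons bears one methyl group and one amino group. Now take H5: C5-H5 breaks and C1-H5 forms, in the same step. H5 passes from the aldehyde carbon to an alkene carbon. What takes its place on C5? C3-C5 forms, and C1-C3 drops to a single bond. At the saddle point, C1, C3, C5 and H5 make up a ring of four atoms. What is new in the product? It is a ketone: C5 now bears C3 where it bore H5, C3 holds C5 beside its methyl and amino groups, and C1 holds the former H5 beside its own. Geometries from B3LYP-D3(BJ)/def2-SVP; on them electronic energies in the gas phase, barriers from the separated molecules. This step's barrier is 26.9 kcal/mol at B3LYP-D3(BJ)/def2-SVP and 31.1 kcal/mol at ωB97M-V/def2-TZVP: it moves by +4.2 kcal/mol. That move has a median of +3.6 kcal/mol in its class (86 steps computed alike) and runs from +1.1 kcal/mol to +5.8 kcal/mol in eight of ten: this step lies inside that span. With the median of the class added, the barrier at B3LYP-D3(BJ)/def2-SVP met the one at ωB97M-V/def2-TZVP within 2.5 kcal/mol in eight of ten or more of the counted steps; the same sum and allowance serve for a next step computed alike. This step's own two misses: 4.2 kcal/mol with nothing added, 0.6 kcal/mol with the median added (30.5 kcal/mol against 31.1 kcal/mol); the second is within the allowance. This step is itself among the 86 steps counted.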